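Notes on `c1cncc([C:1](c2cccnc2)=[O+:7][O-:5])c1.[OH2:3]>>c1cncc([C:1](c2cccnc2)([O:7][OH:5])[OH:3])c1`.

First thought on seeing these structures: the oxygen of the water molecule should attack the carbon of the carbonyl oxide, while one of its hydrogens would migrate to the terminal oxygen. The forecaster pictured all of this as one event, with the water oxygen and the moving hydrogen bridging the carbon and the terminal oxygen. The forecaster reasoned that the two pyridyl rings would spread out the positive character of the group and shield the carbon, which should push the barrier up. The forecaster argued that the pyridine nitrogens would pull electrons out of the rings, and that this should leave the carbon more electrophilic and offset part of that effect. The forecaster judged these two effects against each other to reach one figure for the barrier from the separated molecules. For the geometry, one would expect the breaking O3-H3 bond to be stretched past its equilibrium length and the forming O5-H3 bond to be still long. The forecaster reasoned that the hydrogen would sit roughly midway and that the carbon-oxygen bond would be only partly made, so the transition state should be central.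

As drawn, from left to right, this step is a gas-phase addition of the O-H bond of a single water or alcohol molecule across a carbonyl oxide.

Now the drawing itself. C1 bears two pyridine rings, each joined through its three-position, and a double bond to O7. O7 carries the positive formal charge and O5 the negative one. On the product side C1 holds O3 as a hydroxyl group and O5 holds the former H3, so C1-O3 forms, O5-H3 forms and O3-H3 breaks, while C1-O7 drops to a single bond. For the bookkeeping, partner A is `[O-:5][O+:7]=[C:1](c1cccnc1)c1cccnc1`, which bears C1, O5 and O7, and partner B is `[OH2:3]`, which bears O3 and H3.

Geometry comes next, and the hydrogen in transit is the place to start. Where does H3 stand at the saddle point? On the bond it is leaving, the optimised structures have an O3-H3 distance of 0.98 Å at the reactant end of the path and an O3-H3 distance of 1.13 Å at the transition state. The forecast of 1.12 Å for O3-H3 is 0.01 Å shorter than the calculated value and counts as a hit.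

Then the bond H3 is moving into. The product side has an O5-H3 distance of 0.98 Å at the product end of the path, and the saddle point has an O5-H3 distance of 1.35 Å at the transition state. The forecast of 1.32 Å for O5-H3 is 0.03 Å shorter than the calculated value and counts as a hit. Side by side, O5-H3 at the transition state, 1.35 Å, is longer than O3-H3, 1.13 Å. The new carbon-oxygen bond has a C1-O3 distance of 2.04 Å at the transition state and then a C1-O3 distance of 1.41 Å at the product end of the path.

How high is the saddle point? What follows is electronic energy at ωB97M-V/def2-TZVP on geometries from B3LYP-D3(BJ)/def2-SVP in the gas phase wherever nothing else is named, with each barrier counted from the separated molecules. The calculation gives an 8.5 kcal/mol barrier in electronic energy above the complex of the two partners at ωB97M-V/def2-TZVP//B3LYP-D3(BJ)/def2-SVP in the gas phase. The figure to remember from these notes is a -1.6 kcal/mol barrier in electronic energy above the separated molecules at ωB97M-V/def2-TZVP//B3LYP-D3(BJ)/def2-SVP in the gas phase. The blind forecast of 17.0 kcal/mol for the barrier in electronic energy above the separated molecules at ωB97M-V/def2-TZVP//B3LYP-D3(BJ)/def2-SVP in the gas phase lies 18.6 kcal/mol over the calculated value.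

The separated molecules first bind to a complex that lies 10.1 kcal/mol below them; the saddle point lies above that complex and below the separated molecules: hence the minus sign.

What does it cost to bend each partner into its saddle-point shape? The electronic distortion energy of partner A at B3LYP-D3(BJ)/def2-SVP in the gas phase, 17.8 kcal/mol, is larger than that of partner B, 11.5 kcal/mol. Set against those two costs stands an electronic interaction energy of -33.2 kcal/mol between the two distorted partners at the transition state at B3LYP-D3(BJ)/def2-SVP in the gas phase. Over the full step, the energy balance comes out as a reaction energy of -42.8 kcal/mol in electronic energy between the separate, relaxed molecules of the two sides at ωB97M-V/def2-TZVP//B3LYP-D3(BJ)/def2-SVP in the gas phase.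

Last come the electrons and the bond orders. The charges are IAO charges and the bond orders are of Wiberg's kind, in the IAO basis, at B3LYP-D3(BJ)/def2-SVP. The oxygen of the incoming molecule has -0.72 e on O3 at the reactant end of the path and then -0.63 e on O3 at the transition state. The carbon under attack has 0.30 e on C1 at the reactant end of the path and then 0.37 e on C1 at the transition state.

At the saddle point the bonds being made and broken show a C1-O3 bond order of 0.33, an O5-H3 bond order of 0.35 and an O3-H3 bond order of 0.54. The double bond of the drawing has a C1-O7 bond order of 1.28. Tracing the path from one end to the other, the path has a single stage, and along the path O5-H3 and O3-H3 change together.

How far along are the three bonds at the saddle point? C1-O3, O5-H3 and O3-H3 are about equally far along at the transition state, with a synchronicity of 0.98 at the transition state. On average the three forming and breaking bonds stand at 34% of their change in bond order at the transition state. The blind forecast that the transition state would be central does not hold: the saddle point is early.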